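`COC(=O)[C:8]#[N+:7][N-:4]C.CCOC[C:5]#[CH:2]`

The ring in which the bonds change has five atoms: C8, N7, N4, C5 and C2. The reaction as drawn is `COC(=O)[C:8]#[N+:7][N-:4]C.CCOC[C:5]#[CH:2]>>CCOC[c:5]1[n:4](C)[n:7][c:8](C(=O)OC)[cH:2]1`. In `COC(=O)[C:8]#[N+:7][N-:4]C`, C8 carries the ester group and is joined by a triple bond to N7, which bears a formal positive charge. N7 is bonded in turn to N4, which carries the methyl group and a formal negative charge. In `CCOC[C:5]#[CH:2]`, C2 is the terminal alkyne carbon with its hydrogen, and C5, at the other end of the triple bond, carries the ethoxymethyl group. Reading the two structures across, the ends of the three-atom chain C8, N7, N4 meet the two ends of the alkyne: C8-C2 forms, N4-C5 forms, and the five atoms close into the ring of `CCOC[c:5]1[cH:2][c:8](C(=O)OC)[n:7][n:4]1C`. That product is drawn with no formal charges. In its ring, N7 and N4 stand next to each other, and C2 lies between C8 and C5. C8-N7 and C2-C5 are triple bonds as drawn in the reactants, and in the product both are ring bonds.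

The step drawn here, read from left to right, is a 1,3-dipolar cycloaddition of a nitrile imine to an alkyne.

Two matters stay open at this stage: the place of the transition state on the path, and the way the two new bonds share out their change. The bond orders are of Wiberg's kind, in the IAO basis. Unless the sentence names something else, read every energy as electronic energy at B3LYP-D3(BJ)/def2-SVP in the gas phase and every barrier as measured from the complex of the two partners.

Where on the path does the transition state lie? The transition state lies at 17% of the stretch of the path in which the bonds change. For the atom pairs C8 with C2 and N4 with C5, the point at 17% of the stretch of the path in which the bonds change has an electronic energy at B3LYP-D3(BJ)/def2-SVP in the gas phase of 6.8 kcal/mol above the complex of the two partners, with 2.30 Å for C8-C2 (bond order 0.22), 2.52 Å for N4-C5 (0.14). How high is the barrier to the step? The step carries a 6.8 kcal/mol barrier in electronic energy above the complex of the two partners at B3LYP-D3(BJ)/def2-SVP in the gas phase; beside it stands a 10.0 kcal/mol barrier in electronic energy above the complex of the two partners at ωB97M-V/def2-TZVP//B3LYP-D3(BJ)/def2-SVP in the gas phase.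

How far have the two forming bonds come at the transition state, taken as a pair? The two forming bonds have made 13% of their change in bond order at the transition state, on average: by that measure (under 40% early, over 60% late) it is early; where it lies on the way, in per cent of the stretch, is another measure.

Do C8-C2 and N4-C5 change together or one after the other? Along the path C8-C2 changes before N4-C5. The path runs in one stage. C8-C2 reaches half of its change at 41% of the stretch of the path in which the bonds change, and N4-C5 reaches half of its change at 59% of that stretch.

The same two bonds, C8-C2 and N4-C5, are the ones to read at the next point: the point at 50% of the stretch of the path in which the bonds change has an electronic energy at B3LYP-D3(BJ)/def2-SVP in the gas phase of 14.7 kcal/mol below the complex of the two partners, with 1.77 Å for C8-C2 (bond order 0.82), 2.22 Å for N4-C5 (0.50). At 50% of that stretch the path is not yet at its end: the energy there lies 95.4 kcal/mol above the minimum at the product end of the path. The calculation gives the step a -110.1 kcal/mol reaction energy in electronic energy between the minima at the two ends of the path at B3LYP-D3(BJ)/def2-SVP in the gas phase.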